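`CO[C:3](=[O:2])[N-:6][N+:7]#[C:4]c1ccc(F)cc1`

Only C4-O2 has to be made in `CO[C:3](=[O:2])[N-:6][N+:7]#[C:4]c1ccc(F)cc1>>CO[c:3]1[o:2][c:4](-c2ccc(F)cc2)[n:7][n:6]1`, and no bond has to be broken. In the reactant, C3 carries the methoxy oxygen, a double bond to O2 and a single bond to N6. N6 bears the negative formal charge and N7 the positive one, and N7 is triple-bonded to C4, which carries the fluorophenyl ring. The atoms O2, C3, N6, N7 and C4 form an open chain with O2 at one end and C4 at the other, so the one new bond closes it. C3 and C4 are the two carbons of that chain, and N6 and N7 stay bonded to each other on both sides of the arrow. In the product `CO[c:3]1[n:6][n:7][c:4](-c2ccc(F)cc2)[o:2]1`, C3, O2, C4, N7 and N6 stand in one ring, C3 keeps the methoxy group, C4 keeps the fluorophenyl ring, and the formal charges are gone. That ring of the drawn product has five members: two carbons, two nitrogens and one oxygen. In that ring, O2 stands between C3 and C4, and N6 and N7 stand side by side.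

As drawn, from left to right, this step is a ring closure of an N-acyl nitrile imine to a 1,3,4-oxadiazole. The ring closes through the carbonyl oxygen of the alkoxycarbonyl group on nitrogen, not through that group's alkoxy oxygen.

Energies are given in electronic energy at B3LYP-D3(BJ)/def2-SVP in the gas phase, unless something else is named, and a barrier is counted from the minimum at the reactant end of the path. Charges are IAO charges and bond orders are Wiberg bond orders in the IAO basis. The path has a single stage. The bond to read along it is C4-O2: once 3% of the stretch of the path in which the bonds change lies behind, the electronic energy at B3LYP-D3(BJ)/def2-SVP in the gas phase has come to 7.1 kcal/mol above the minimum at the reactant end of the path; C4-O2 measures 2.52 Å (bond order 0.09).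

Where does the transition state lie on this path? The transition state comes at 33% of the stretch of the path in which the bonds change.

How high is that saddle point? The calculation gives a barrier of 9.0 kcal/mol at B3LYP-D3(BJ)/def2-SVP in the gas phase, in electronic energy, above the minimum at the reactant end of the path, alongside a barrier of 7.1 kcal/mol at ωB97M-V/def2-TZVP//B3LYP-D3(BJ)/def2-SVP in the gas phase, in electronic energy, above the minimum at the reactant end of the path.

And how far has the bond change come at the transition state? Judged by how far the bond change has come at the transition state, 19% (under 40% early, over 60% late), the transition state is early; the per cent of the stretch says where it lies on the way, which is another measure.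

C4-O2 is the new bond of the ring, and it is then the bond to read again: once 52% of the stretch of the path in which the bonds change lies behind, the electronic energy at B3LYP-D3(BJ)/def2-SVP in the gas phase has come to 7.3 kcal/mol above the minimum at the reactant end of the path; C4-O2 measures 2.02 Å (bond order 0.41).

The path goes on beyond the point at 52% of that stretch: the energy there is still 32.0 kcal/mol above the minimum at the product end of the path. Over the whole step, the calculation finds a reaction energy of -24.7 kcal/mol at B3LYP-D3(BJ)/def2-SVP in the gas phase, in electronic energy, between the minima at the two ends of the path.

Where along the stretch does C4-O2 stand at the midpoint of its change? C4-O2 has made half of its change by 61% of the stretch of the path in which the bonds change. B3LYP-D3(BJ)/def2-SVP puts this step's reaction energy too high: on the same geometries ωB97M-V/def2-TZVP gives -33.7 kcal/mol.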